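Which groups sit at the reacting atoms of this step, which bonds are new on the product side, and which are gone?

In `C[B:3](C)[O:8][CH:2]=[CH2:5]`, B3 carries two methyl groups and O8; O8 is joined to C2, a carbon with one hydrogen, and C2 is double-bonded to C5, a methylene end. In `CCC[CH:1]=[O:4]`, an unbranched aldehyde of four carbons, C1 carries one hydrogen and a propyl chain and is double-bonded to O4. The product side is one molecule, `CCC[C@@H:1]([CH2:5][CH:2]=[O:8])[O:4][B:3](C)C`. The step drawn here, read from left to right, is an aldol addition of a boron enolate to an aldehyde over a ring of six in which boron passes from the enolate's oxygen to the aldehyde's.

Two bonds form. C5-C1 is the new carbon-carbon bond, joining the methylene end to the aldehyde carbon, and B3-O4 is the new bond to boron. One bond breaks: O8-B3. C2-O8 rises to a double bond, C5-C2 drops to a single bond, and O4-C1 drops to a single bond. In the product, C2 with its hydrogen and O8 make up a new aldehyde group, and C5 is a methylene link between C2 and C1. C1 carries four different groups, namely its hydrogen, the propyl chain, O4 and C5, and the drawing gives it one configuration. O4 bears the boron with its two methyl groups. The ring runs C5, C1, O4, B3, O8, C2, and at the saddle point it is a chair.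

Each reaction energy is taken between the separate, relaxed molecules of the two sides; electronic energies in the gas phase are used throughout; the two levels differ in how the energy is computed, not in the structures: the geometries are those of B3LYP-D3(BJ)/def2-SVP. This step's reaction energy reads -27.7 kcal/mol at B3LYP-D3(BJ)/def2-SVP and -22.8 kcal/mol at B3LYP-D3(BJ)/def2-TZVP; that is a shift of +4.9 kcal/mol. Over 54 counted steps of this class, the shift has a median of +4.9 kcal/mol, eight of ten from +3.9 kcal/mol to +5.6 kcal/mol; this step is among those counted and lies inside that span. As to a further step of the class, the reaction energy at B3LYP-D3(BJ)/def2-TZVP is estimated as the one at B3LYP-D3(BJ)/def2-SVP plus 4.9 kcal/mol, usually to within 1.0 kcal/mol, that span's farthest reach from its median; what the margin covers is the shift's spread among the counted steps, not the error of either level. On this step -27.7 kcal/mol plus 4.9 kcal/mol gives -22.8 kcal/mol, which is the value computed at B3LYP-D3(BJ)/def2-TZVP to the tenth.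

How often such an estimate holds was counted on some computed cases of the class; for further cases it may hold less often.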